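The ethyl member is `CC[C:5]1=[C:2](OC)[C@H:9]2CC[C@@H:6]1[C:3]2=[O:1]>>CC[C:5]1=[CH:6]CC[CH:9]=[C:2]1OC.[C-:3]#[O+:1]` and the methoxycarbonyl member is `COC(=O)[C:5]1=[C:2](OC)[C@@H:9]2CC[C@H:6]1[C:3]2=[O:1]>>COC(=O)[C:5]1=[CH:6]CC[CH:9]=[C:2]1OC.[C-:3]#[O+:1]`.

The pair shown is made of two reactions of a single class: from left to right as drawn, a cheletropic loss of carbon monoxide from a cyclic ketone to a diene each time.

One group separates the two structures: the ethyl member has an ethyl group on C5, and the methoxycarbonyl member has a methoxycarbonyl group on that same carbon. On the left-hand side of each reaction stands one molecule, a bridged bicyclic ketone: a six-membered carbon ring with a double bond between C5 and C2, spanned from C6 to C9 by the carbonyl carbon C3. On the right-hand side stand two molecules, a six-membered ring diene and carbon monoxide, the latter made up of C3 and O1. The bond changes are the same in both members. C9-C3 and C6-C3 break. C5-C6 rises to a double bond, C9-C2 rises to a double bond, and C2-C5 drops to a single bond. C3-O1, a double bond in the ketone, rises to a triple bond in carbon monoxide. The group that differs stands on C5 on both sides, an atom whose bonds change. In the ketone, C5 is double-bonded to C2 and singly bonded to C6, a bridgehead. In the diene, C5 is double-bonded to C6 and singly bonded to C2.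

The same structures, those optimised at B3LYP-D3(BJ)/def2-SVP, are used at both levels; a difference of 1.0 kcal/mol or less is too close to call; above that, the lower reaction energy is the more negative or less positive one; what is compared throughout is the electronic reaction energy in the gas phase; either member's reaction energy is a difference between the separate, relaxed molecules of the two sides: right-hand side less left-hand side.

At B3LYP-D3(BJ)/def2-SVP the reaction energy of the ethyl member is 7.8 kcal/mol and that of the methoxycarbonyl member 15.3 kcal/mol; the two differ by 7.5 kcal/mol, with the ethyl member the lower.

Taken at ωB97M-V/def2-TZVP, the reaction energy is 4.5 kcal/mol in the ethyl member's case and 9.8 kcal/mol in the methoxycarbonyl member's: a difference of 5.3 kcal/mol, and the ethyl member lies lower.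

Run the methoxycarbonyl member's reaction forwards and the ethyl member's backwards, on paper: the energy of that exchange is the methoxycarbonyl member's reaction energy less the ethyl member's.

The shifts from B3LYP-D3(BJ)/def2-SVP to ωB97M-V/def2-TZVP are -3.3 kcal/mol (the ethyl member) and -5.5 kcal/mol (the methoxycarbonyl member): the difference goes from +7.5 kcal/mol to +5.3 kcal/mol, a change of 2.2 kcal/mol.

Within the class (320 counted pairs from 264 reactions), signs aside, the median is 4.5 kcal/mol for a reaction energy's shift and 0.5 kcal/mol for a difference's change, and 1.1 kcal/mol bounds the change in eight pairs out of ten; a lower member is named at B3LYP-D3(BJ)/def2-SVP in 192 pairs; at ωB97M-V/def2-TZVP that member stays lower in 148, gives way in none, and the call is too close in 44; this pair is part of that count.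

If a further pair from the class is to be judged, take the difference at ωB97M-V/def2-TZVP to be its value at B3LYP-D3(BJ)/def2-SVP: within 1.1 kcal/mol of that value eight times out of ten; the lower member stays the lower in 148 of 192 pairs that can be ranked; single reaction energies are shifted at least twice as much, 4.5 kcal/mol against 0.5 kcal/mol in the median; the accuracy of either level is not what these counts test.

Held against that rule, this pair's difference changes by 2.2 kcal/mol, outside the rule's 1.1 kcal/mol; and the ethyl member keeps the lower reaction energy from B3LYP-D3(BJ)/def2-SVP to ωB97M-V/def2-TZVP.

How often such an estimate holds was counted on some computed cases of the class; for further cases it may hold less often.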